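`C[C:8]([CH3:7])=[CH:5]/[C:6](C)=[N:3]/c1cccnc1`

Let us begin at the nitrogen. N3 carries a pyridine ring and is joined by a double bond to C6, and C6 carries a methyl group of its own. Next to C6 stands C5, a carbon with one hydrogen, and C5 is joined by a double bond to C8. C8 carries two methyl groups, and one of them, C7, holds the hydrogen H7 that we are going to follow. Here is the whole change: `C[C:8]([CH3:7])=[CH:5]/[C:6](C)=[N:3]/c1cccnc1>>C[C:8](=[CH2:7])/[CH:5]=[C:6](/C)[NH:3]c1cccnc1`.

Notice what the drawing gives you: a chain running from C7 through C8, C5 and C6 to N3. H7 travels from one end of that chain to the other. What must happen to the bonds? H7-C7 breaks and H7-N3 forms. C7-C8 rises to a double bond, and so does C5-C6. C8-C5 drops to a single bond, and so does C6-N3.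

As drawn, from left to right, this step is a [1,5] sigmatropic shift of hydrogen from a methyl group, cis to the imine carbon and facing the lone pair of nitrogen, to the nitrogen of a 1-azadiene, giving a dienamine.

Now you ask how high the barrier is, and I ask you back: which barrier? One saddle point can carry several numbers. Which kind of energy do we quote, and counted from which structure? With which method, and in which medium? And where does the step lead?

We need a convention to start from. For this case, the setting, unless another is named: electronic energy, ωB97M-V/def2-TZVP//B3LYP-D3(BJ)/def2-SVP, the gas phase, with a barrier measured from the reactant at its lowest located minimum. How high is the climb for H7, then? The calculation gives a barrier of 29.1 kcal/mol at ωB97M-V/def2-TZVP//B3LYP-D3(BJ)/def2-SVP in the gas phase, in electronic energy, above the reactant at its lowest located minimum.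

Now leave the structures alone and change the method. What does the number do? Level after level on the same structures (the saddle point and the minima on both sides, from B3LYP-D3(BJ)/def2-SVP), the barrier in electronic energy above the reactant at its lowest located minimum in the gas phase reads 25.1 kcal/mol at B3LYP-D3(BJ)/def2-SVP, 28.9 kcal/mol at B3LYP-D3(BJ)/6-31G(d), 30.5 kcal/mol at M06-2X/6-31G(d), 28.4 kcal/mol at ωB97X-D/def2-TZVP and 29.1 kcal/mol at ωB97M-V/def2-TZVP.

Take the level that produced the geometries as your yardstick, and compare against it. One at a time, then, going from B3LYP-D3(BJ)/def2-SVP to B3LYP-D3(BJ)/6-31G(d)//B3LYP-D3(BJ)/def2-SVP, in electronic energy in the gas phase, raises the barrier, counted from the reactant at its lowest located minimum, by 3.8 kcal/mol. Next, going from B3LYP-D3(BJ)/def2-SVP to M06-2X/6-31G(d)//B3LYP-D3(BJ)/def2-SVP, in electronic energy in the gas phase, raises the barrier, counted from the reactant at its lowest located minimum, by 5.4 kcal/mol. Finally, going from B3LYP-D3(BJ)/def2-SVP to ωB97X-D/def2-TZVP//B3LYP-D3(BJ)/def2-SVP, in electronic energy in the gas phase, raises the barrier, counted from the reactant at its lowest located minimum, by 3.3 kcal/mol.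

What about the medium? Put a continuum around the molecule and look again. Going from the gas phase to a conductor-like polarizable continuum model of acetonitrile at B3LYP-D3(BJ)/def2-SVP, in electronic energy, moves the barrier, counted from the reactant at its lowest located minimum, by 0.4 kcal/mol: the two values count as about the same. Then going from the gas phase to the SMD (solvation model based on density) continuum model of acetonitrile at B3LYP-D3(BJ)/def2-SVP, in electronic energy, moves the barrier, counted from the reactant at its lowest located minimum, by 0.5 kcal/mol: the two values count as about the same. Now the second solvent: going from the gas phase to a conductor-like polarizable continuum model of toluene at B3LYP-D3(BJ)/def2-SVP, in electronic energy, moves the barrier, counted from the reactant at its lowest located minimum, by 0.2 kcal/mol: the two values count as about the same. And going from the gas phase to the SMD (solvation model based on density) continuum model of toluene at B3LYP-D3(BJ)/def2-SVP, in electronic energy, moves the barrier, counted from the reactant at its lowest located minimum, by 0.3 kcal/mol: the two values count as about the same.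

Where does the step lead, once the former H7 sits on N3? The path ends on a 4.2 kcal/mol reaction energy at B3LYP-D3(BJ)/def2-SVP in the gas phase, in electronic energy, between the minima at the two ends of the path. The step has a 5.5 kcal/mol reaction energy at ωB97M-V/def2-TZVP//B3LYP-D3(BJ)/def2-SVP in the gas phase, in electronic energy, between the minima at the two ends of the path.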